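`C/[N:4]=[C:9](C)/[CH:6]=[C:1](/C)[O:3][C:2](=O)c1ccoc1>>C[N:4](/[C:9](C)=[CH:6]\[C:1](C)=[O:3])[C:2](=O)c1ccoc1`

`C/[N:4]=[C:9](C)/[CH:6]=[C:1](/C)[O:3][C:2](=O)CC#N>>C[N:4](/[C:9](C)=[CH:6]\[C:1](C)=[O:3])[C:2](=O)CC#N`

One class holds both reactions shown: taken from left to right as drawn, either one is a 1,5-shift of an acyl group from oxygen to nitrogen.

The 3-furyl member and the cyanomethyl member share the chain N4, C9, C6, C1, O3 and the acyl carbon C2, and every bond change in the drawing is the same in both. The left-hand side of each reaction is one molecule: N4 is double-bonded to C9, C6 is double-bonded to C1, and O3 on C1 carries the acyl group through C2. The right-hand side is also one molecule, with C2 on N4 and O3 as the oxygen of a ketone. The right-hand side has the new bond N4-C2, and O3-C2 is gone. Along the chain, C9-C6 rises to a double bond and C1-O3 rises to a double bond, while N4-C9 drops to a single bond and C6-C1 drops to a single bond. The one group that is changed stands on C2: a 3-furyl group in the 3-furyl member, a cyanomethyl group in the cyanomethyl member. The 3-furyl group is a five-membered ring of four carbons and one oxygen, bound through a ring carbon. The cyanomethyl group is a methylene carbon bearing a cyano group. On both sides of each reaction, the group sits directly on C2, an atom whose bonds change. C2 stands between the group and O3 on the left-hand side, and between the group and N4 on the right-hand side.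

Reactants and products keep their gas-phase structures, and the solvent model is applied to these in a single-point calculation; one definition serves both members: right-hand side less left-hand side, taken between the reactant and the product, each at its lowest located minimum; neither the kind of energy nor the level changes: each number is an electronic reaction energy at B3LYP-D3(BJ)/def2-SVP; a difference of 1.0 kcal/mol or less is too close to call; above that, the lower reaction energy is the more negative or less positive one.

For the reaction energy in the gas phase the calculation returns -10.4 kcal/mol for the 3-furyl member and -13.5 kcal/mol for the cyanomethyl member: the cyanomethyl member is lower in reaction energy by 3.1 kcal/mol.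

In a conductor-like polarizable continuum model of toluene the reaction energy of the 3-furyl member is -11.0 kcal/mol and that of the cyanomethyl member -14.0 kcal/mol; the cyanomethyl member's reaction energy is the lower of the two, by 3.0 kcal/mol.

On paper, the cyanomethyl member's reaction forwards and the 3-furyl member's backwards add up to an exchange, whose energy is the cyanomethyl member's reaction energy less the 3-furyl member's.

The 3-furyl member's reaction energy shifts by -0.6 kcal/mol between the gas phase and the conductor-like model of toluene; the cyanomethyl member's shifts by -0.5 kcal/mol; the difference was -3.1 kcal/mol and becomes -3.0 kcal/mol: a change of 0.1 kcal/mol.

The count for this class covers 169 pairs built from 148 reactions: this change of medium shifts a reaction energy by 1.0 kcal/mol and the difference within a pair by 0.6 kcal/mol, median sizes; in eight pairs out of ten the difference changes by at most 1.2 kcal/mol; 108 pairs can be ranked in the gas phase, and in the conductor-like model of toluene the ranking is unchanged in 95, reversed in none and lost, as too close, in 13; the pairs counted for the class include this pair.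

Looking ahead to the next pair of this class, carry the difference in the gas phase over unchanged; eight times out of ten the difference in the conductor-like model of toluene lies within 1.2 kcal/mol of that; the lower member stays the lower in 95 of 108 pairs that can be ranked; a difference changes by 0.6 kcal/mol in the median, a reaction energy on its own shifts by 1.0 kcal/mol: more, though not twice as much; whether the continuum model is right in itself, these counts do not say.

For this pair the rule is off by 0.1 kcal/mol, a miss within the 1.2 kcal/mol that covers eight pairs in ten; the cyanomethyl member stays the lower member, in the gas phase and in the conductor-like model of toluene.

How often such an estimate holds was counted on some computed cases of the class; for further cases it may hold less often.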